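Start with what sits around the reacting atoms in `[H]/[N:7]=[C:4]1\[C:2](=C)O[CH:5]=[C:1]1C`. The molecule is a five-membered ring made of C4, C2, an oxygen, C5 and C1. C2 carries a methylene group outside the ring and is bonded to the ring oxygen. C4 carries the imine nitrogen N7, also outside the ring. C1 bears a methyl group, and C5 bears a hydrogen and sits on the other side of the oxygen. In the product `C=[C:2]1O[CH:5]1[C:1](C)=[C:4]=[NH:7]` the oxygen, C2 and C5 make up a three-membered ring, and C1, C4 and N7 hang off C5 as a chain of cumulated double bonds. To get there, C2-C5 forms and C2-C4 breaks. As drawn, C1-C5 drops to a single bond and C4-C1 rises to a double bond.

What would one expect from the drawing alone? The forecaster reasoned that the oxygen next to C2 would let C2 carry positive charge once its link to C4 loosened. It reasoned that charge left on C4 would be spread into the imine. The forecaster therefore expected C2-C4 to give way before C2-C5 closed. It pictured a flat, charge-separated stretch between cleavage and closure, so that the path should run in two stages over a single saddle. The forecaster judged the product to be costly in energy, and it expected a late transition state on that ground. The forecaster thought that giving up a conjugated ring for such a product should cost a good deal, and it guessed a barrier accordingly.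

Now to the calculation. Two conventions come in here: unless something else is named, an energy here is an electronic energy at B3LYP-D3(BJ)/def2-SVP in the gas phase, and a barrier is counted from the minimum at the reactant end of the path, and the charges are IAO charges and the bond orders are of Wiberg's kind, in the IAO basis.

Look at the two carbon-carbon contacts of C2 near the start of the path: at 5% of the stretch of the path in which the bonds change the electronic energy at B3LYP-D3(BJ)/def2-SVP in the gas phase is 43.9 kcal/mol above the minimum at the reactant end of the path, with C2-C5 at 2.01 Å (bond order 0.04), C2-C4 at 1.62 Å (0.91). The place to look next is the other end, where the small ring should be in place and the chain set free. There, at 99% of that stretch the energy is 67.7 kcal/mol, with C2-C5 at 1.48 Å (bond order 0.94), C2-C4 at 2.32 Å (0.06).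

Where between these two points does the top lie? In the calculation the transition state lies at 58% of the stretch of the path in which the bonds change. On its position, the blind forecast that the transition state would be late does not hold: judged by how far the bond changes have come, the transition state is central.

How high is that top? The path goes over a 93.1 kcal/mol barrier in electronic energy above the minimum at the reactant end of the path at B3LYP-D3(BJ)/def2-SVP in the gas phase. A single-point energy on the same geometries gives a 92.8 kcal/mol barrier in electronic energy above the minimum at the reactant end of the path at ωB97M-V/def2-TZVP//B3LYP-D3(BJ)/def2-SVP in the gas phase. The blind forecast of 44.0 kcal/mol for the barrier in electronic energy above the minimum at the reactant end of the path at B3LYP-D3(BJ)/def2-SVP in the gas phase lies 49.1 kcal/mol under the calculated value.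

Do the two bonds at C2 change one by one? For the new bond, C2-C5 reaches half of its change at 50% of the stretch of the path in which the bonds change. For the old one, C2-C4 reaches half of its change at 54% of that stretch. Turning to the sequence: the blind forecast that C2-C4 would change before C2-C5 along the path stays open: the calculation does not settle it.

That leaves the outline of the profile. The forecast that the path would run in two stages does not hold: the path runs in one stage.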